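Which of the two hydrogen shifts open to `[CH2:9]=[C:5](/[CH:2]=[CH:11]\[CH:4]=[CH:7]/[CH3:8])c1ccc(Cl)cc1` has the lower barrier, and what goes with that barrier at the transition state?

The reactant carries a methyl group, C8, on C7 at one end of its chain. At the other end C5 bears the chlorophenyl group and the methylene C9, and C5 is joined to C2. Between these two ends C7 is double-bonded to C4, C4 is joined to C11, and C11 is double-bonded to C2. H8 is one of the three hydrogens on C8, and it is the atom that moves on both paths.

On both paths H8-C8 breaks, C8-C7 rises to a double bond, C4-C11 rises to a double bond, C7-C4 drops to a single bond and C11-C2 drops to a single bond. The paths part at the atom that receives H8. One is `C=C(c1ccc(Cl)cc1)/[CH:2]=[CH:11]\[CH:4]=[CH:7]/[CH3:8]>>C=C(c1ccc(Cl)cc1)[CH2:2]/[CH:11]=[CH:4]\[CH:7]=[CH2:8]`, the one-five hydrogen shift to Z-alkene. There H8-C2 forms. The other is `Clc1ccc([C:5](=[CH2:9])/[CH:2]=[CH:11]\[CH:4]=[CH:7]/[CH3:8])cc1>>Clc1ccc(/[C:5]([CH3:9])=[CH:2]/[CH:11]=[CH:4]\[CH:7]=[CH2:8])cc1`, the one-seven hydrogen shift to EZ-alkenes. There H8-C9 forms, C2-C5 rises to a double bond and C5-C9 drops to a single bond.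

From these structures the forecaster reasoned that the one-five shift would have to bend the chain sharply. It reasoned that this bend would give up much of the conjugation between the triene and the aryl group. The forecaster expected that the one-five product would gain no thermodynamic pull. The forecaster thought that the one-seven shift would need far less bending of its angles along the longer chain. It assumed that the whole pi system would stay delocalized at that transition state. The forecaster reasoned that the downhill run to a conjugated triene would lower this barrier further. The forecaster expected that the one-seven shift would have the clearly lower barrier, and it guessed a definite size for the gap.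

Barriers are counted from the reactant at its lowest located minimum; unless something else is named they are given in electronic energy, in the gas phase, at ωB97M-V/def2-TZVP//B3LYP-D3(BJ)/def2-SVP. On the order of the two barriers, the blind forecast that the one-seven hydrogen shift to EZ-alkenes path would have the lower barrier holds: the barrier in electronic energy above the reactant at its lowest located minimum at ωB97M-V/def2-TZVP//B3LYP-D3(BJ)/def2-SVP in the gas phase on the one-five hydrogen shift to Z-alkene path, 39.9 kcal/mol, is higher than that on the one-seven hydrogen shift to EZ-alkenes path, 25.5 kcal/mol. The blind forecast of 8.0 kcal/mol for the gap by which the one-seven hydrogen shift to EZ-alkenes path would lie below the other, both barriers taken in electronic energy above the reactant at its lowest located minimum at ωB97M-V/def2-TZVP//B3LYP-D3(BJ)/def2-SVP in the gas phase, came out 6.4 kcal/mol too small.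

Now to the transition states themselves. On the one-five path H8 passes from C8 to C2, and the optimised structure has 1.46 Å for H8-C2 and 1.44 Å for H8-C8 at the transition state of the one-five hydrogen shift to Z-alkene path. By bond order is meant the Wiberg bond order in the IAO basis, at B3LYP-D3(BJ)/def2-SVP. With that measure, at the transition state of the one-five hydrogen shift to Z-alkene path, H8-C8 and H8-C2 are about equally far along. On the one-seven path H8 passes from C8 to C9, and the saddle point has 1.37 Å for H8-C9 and 1.37 Å for H8-C8 at the transition state of the one-seven hydrogen shift to EZ-alkenes path. At the transition state of the one-seven hydrogen shift to EZ-alkenes path, H8-C8 and H8-C9 are about equally far along. The transition state is central in both paths, and the two paths are about the same in the mean share of their change in bond order that the two forming and breaking bonds have made and the synchronicity, all at the transition state.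

With both saddle points in hand, the one-seven hydrogen shift to EZ-alkenes path is favoured over the one-five hydrogen shift to Z-alkene path, of the paths computed, and the barrier in electronic energy above the reactant at its lowest located minimum at ωB97M-V/def2-TZVP//B3LYP-D3(BJ)/def2-SVP in the gas phase of the one-seven hydrogen shift to EZ-alkenes path lies 14.4 kcal/mol below that of the one-five hydrogen shift to Z-alkene path. The products come next: the reaction energy in electronic energy between the separate, relaxed molecules of the two sides at ωB97M-V/def2-TZVP//B3LYP-D3(BJ)/def2-SVP in the gas phase on the one-five hydrogen shift to Z-alkene path, 2.4 kcal/mol, is higher than that on the one-seven hydrogen shift to EZ-alkenes path, -2.3 kcal/mol.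

Both paths break the same bond, and here the two saddle points can be set side by side: H8-C8 at the transition state of the one-five hydrogen shift to Z-alkene path, 1.44 Å, is longer than that bond at the transition state of the one-seven hydrogen shift to EZ-alkenes path, 1.37 Å.

How does the barrier go with the H8-C8 distance at the transition state?

In this pair the lower barrier in electronic energy above the reactant at its lowest located minimum at ωB97M-V/def2-TZVP//B3LYP-D3(BJ)/def2-SVP in the gas phase goes with the shorter H8-C8 distance at the transition state.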